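Bonds to make and break in `C=C[C:9]#[N+:3][O-:1].COC[C:5]#[CH:2]>>C=C[c:9]1[n:3][o:1][c:5](COC)[cH:2]1`: C9-C2 and O1-C5 are the two to make, and the drawing marks none as broken. The step drawn here, read from left to right, is a 1,3-dipolar cycloaddition of a nitrile oxide to an alkyne. C9-C2 joins the carbon of the nitrile oxide to the alkyne end that carries hydrogen, and O1-C5 joins the oxygen of the nitrile oxide to the other alkyne end. On the left stands `C=C[C:9]#[N+:3][O-:1]`, with a chain of three reacting atoms: C9 is triple-bonded to N3, N3 bears the formal plus charge, and O1 bears the formal minus charge on its one bond to N3. C9 also carries a vinyl group. Its partner `[CH:2]#[C:5]COC` is a terminal alkyne: C2 carries one hydrogen, and C5 carries a methoxymethyl group, a methylene linked through oxygen to a methyl. On the right stands `C=C[c:9]1[cH:2][c:5](COC)[o:1][n:3]1`, an isoxazole drawn with no formal charges, its five-membered ring running C9, N3, O1, C5, C2 and back to C9. C9-N3 and C2-C5 are triple on the left and ring bonds on the right. All energies are electronic energies in the gas phase; a reaction energy is the difference between the separate, relaxed molecules of the two sides; one set of geometries, optimised at B3LYP-D3(BJ)/def2-SVP, serves both levels. For this step the calculation gives a reaction energy of -81.4 kcal/mol at M06-2X/def2-TZVP and of -86.2 kcal/mol at ωB97M-V/def2-TZVP: a shift of -4.8 kcal/mol. In this class, with 231 steps counted, shifts run from -5.4 kcal/mol to -3.9 kcal/mol in eight cases of ten, with a median of -4.8 kcal/mol; this step is among those counted and lies inside that span. For a further step in this class, the class's rule gives its reaction energy at ωB97M-V/def2-TZVP as the one at M06-2X/def2-TZVP less 4.8 kcal/mol, give or take 0.9 kcal/mol, as far as that span reaches from the median; it is the shift's spread that the margin measures: how near either level comes to the true value is another matter. On this step -81.4 kcal/mol less 4.8 kcal/mol gives -86.2 kcal/mol, which is the value computed at ωB97M-V/def2-TZVP to the tenth.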